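What sits on the reacting atoms? The step as drawn is `CC(=O)[C:7](C)=[N+:6]=[N-:2].FC(F)[C:1]#[CH:9]>>CC(=O)[C@:7]1(C)[N:6]=[N:2][C:1](C(F)F)=[CH:9]1`. C7 carries an acetyl group and a methyl group and is bonded to N6, with N2 at the end of the diazo unit. C1 carries a difluoromethyl group, and C9, at the other end of the triple bond, carries a hydrogen. The step drawn here, read from left to right, is a 1,3-dipolar cycloaddition of a diazo compound to an alkyne. Two bonds form, C7-C9 and N2-C1, so the atoms C7, N6, N2, C1 and C9 close a ring of five.

What should these groups do to the climb? The forecaster reasoned that the acetyl group would stabilize the reactant and make C7 a weaker nucleophile. It thought the difluoromethyl group would help the alkyne accept electrons only modestly. The s-trans arrangement of the acetyl carbonyl group against the C7-N6 double bond was thought to be slightly less favourable than the alternative. The forecaster concluded that the barrier would sit toward the upper end for additions of this kind.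

And the energy of the whole step? The forecaster argued that two new sigma bonds in place of two pi components should release much energy. It reasoned that the saturated C7 with its two groups and the lost conjugation of the acetyl group would give some of that back.

Before any number can mean anything, its terms have to be fixed: here the level is ωB97M-V/def2-TZVP//B3LYP-D3(BJ)/def2-SVP in the gas phase, energies are told in electronic energy and a barrier is measured from the separated molecules, save where something else is named. The calculation gives a 13.1 kcal/mol barrier above the separated molecules, in electronic energy at ωB97M-V/def2-TZVP//B3LYP-D3(BJ)/def2-SVP in the gas phase. Concerning the climb itself, the blind forecast of 20.0 kcal/mol for the barrier in electronic energy above the separated molecules at ωB97M-V/def2-TZVP//B3LYP-D3(BJ)/def2-SVP in the gas phase came out 6.9 kcal/mol too high.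

Is that the only honest figure? The two partners also form a complex, a second starting point for the count. From the complex, the count yields a 17.7 kcal/mol barrier above the complex of the two partners, in electronic energy at ωB97M-V/def2-TZVP//B3LYP-D3(BJ)/def2-SVP in the gas phase. And how far apart do the two zeros lie? Counted from the complex of the two partners the barrier in electronic energy at B3LYP-D3(BJ)/def2-SVP in the gas phase is 7.0 kcal/mol higher than counted from the separated molecules. One caution: in a basis of this size each partner borrows the other's basis functions once the two are close, which lowers the complex and the transition state by a few kcal/mol against the separated molecules (basis-set superposition).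

What happens if the structures stay and the method changes? Keeping the structures of the saddle point and of the minima on both sides as B3LYP-D3(BJ)/def2-SVP gave them, the barrier in electronic energy above the separated molecules in the gas phase is 10.1 kcal/mol at B3LYP-D3(BJ)/def2-SVP, 16.1 kcal/mol at B3LYP/6-31G(d), 14.9 kcal/mol at M06-2X/def2-TZVP and 13.1 kcal/mol at ωB97M-V/def2-TZVP. Method by method, with B3LYP-D3(BJ)/def2-SVP as the reference, B3LYP/6-31G(d)//B3LYP-D3(BJ)/def2-SVP gives a barrier, counted from the separated molecules, that is 6.0 kcal/mol higher, in electronic energy in the gas phase, and with B3LYP-D3(BJ)/def2-SVP as the reference, M06-2X/def2-TZVP//B3LYP-D3(BJ)/def2-SVP gives a barrier, counted from the separated molecules, that is 4.8 kcal/mol higher, in electronic energy in the gas phase.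

Where does the step lead? The calculation reports a -52.9 kcal/mol reaction energy between the separate, relaxed molecules of the two sides, in electronic energy at ωB97M-V/def2-TZVP//B3LYP-D3(BJ)/def2-SVP in the gas phase. Beside it stands a -48.3 kcal/mol reaction energy between the minima at the two ends of the path, in electronic energy at ωB97M-V/def2-TZVP//B3LYP-D3(BJ)/def2-SVP in the gas phase. Next comes a -42.8 kcal/mol reaction energy between the minima at the two ends of the path, in electronic energy at B3LYP-D3(BJ)/def2-SVP in the gas phase. For the whole step, the blind forecast of -30.0 kcal/mol for the reaction energy in electronic energy between the separate, relaxed molecules of the two sides at ωB97M-V/def2-TZVP//B3LYP-D3(BJ)/def2-SVP in the gas phase came out 22.9 kcal/mol too high.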